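In `COC(=O)[C:9](C)=[N+:4]=[N-:7].C[C:1]#[C:2]c1ccccn1>>COC(=O)[C@@:9]1(C)[N:4]=[N:7][C:1](C)=[C:2]1c1ccccn1`, C9 of the diazo compound carries a methyl group and an ester group. It is bonded to N4, which is bonded to the end nitrogen N7. On the alkyne, C1 carries a methyl group and C2 carries a pyridine ring, attached through the ring carbon next to the ring nitrogen.

Which atoms meet which? As drawn, C9-C2 forms on one side and N7-C1 forms on the other, so the two new bonds join the carbon with the ester group to the carbon with the pyridine ring, and the end nitrogen to the carbon with the methyl group. C9-N4 drops to a single bond, and C2-C1 goes from triple to double. N4 and N7 carry no formal charge on the right, and the product `COC(=O)[C@@:9]1(C)[N:4]=[N:7][C:1](C)=[C:2]1c1ccccn1` holds a five-membered ring made of C9, N4, N7, C1 and C2.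

The step drawn here, read from left to right, is a 1,3-dipolar cycloaddition of a diazo compound to an alkyne.

Where was the saddle point found? The saddle point and the minima on both sides were optimised at B3LYP-D3(BJ)/def2-SVP, and every other level here is a single point on those geometries. At the saddle point the reacting atoms form a ring of five atoms, and the ester carbonyl group is s-trans to the reacting C9-N4 double bond.

How much does the barrier depend on the level? Two single points are open, PBE0-D3(BJ)/def2-TZVP and ωB97X-D/def2-TZVP. The level is B3LYP-D3(BJ)/def2-SVP in the gas phase, the energies are given in electronic energy and a barrier is counted from the separated molecules, unless something else is named.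

What does the first of them do to the barrier? From B3LYP-D3(BJ)/def2-SVP to PBE0-D3(BJ)/def2-TZVP//B3LYP-D3(BJ)/def2-SVP the barrier, counted from the separated molecules, rises by 3.2 kcal/mol; both barriers are in electronic energy in the gas phase.

And the second? From B3LYP-D3(BJ)/def2-SVP to ωB97X-D/def2-TZVP//B3LYP-D3(BJ)/def2-SVP the barrier, counted from the separated molecules, rises by 8.0 kcal/mol; both barriers are in electronic energy in the gas phase.

How high is the barrier itself at each level? The barrier in electronic energy above the separated molecules in the gas phase, always with the saddle point and the minima on both sides as optimised at B3LYP-D3(BJ)/def2-SVP, comes to 12.2 kcal/mol at B3LYP-D3(BJ)/def2-SVP, 15.4 kcal/mol at PBE0-D3(BJ)/def2-TZVP and 20.2 kcal/mol at ωB97X-D/def2-TZVP.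

How much energy separates the two sides of the step? The calculation finds a reaction energy of -50.1 kcal/mol in electronic energy between the separate, relaxed molecules of the two sides at B3LYP-D3(BJ)/def2-SVP in the gas phase. Beside it stands a reaction energy of -52.9 kcal/mol in electronic energy between the separate, relaxed molecules of the two sides at PBE0-D3(BJ)/def2-TZVP//B3LYP-D3(BJ)/def2-SVP in the gas phase. The third level brings a reaction energy of -49.5 kcal/mol in electronic energy between the separate, relaxed molecules of the two sides at ωB97X-D/def2-TZVP//B3LYP-D3(BJ)/def2-SVP in the gas phase.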